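In `COC(=O)[C@]1(SC)C[C@@:5]2(C)[N:9]=[CH:4][C@@H:6]1[N:8]=[N:1]2>>COC(=O)[C@]1(SC)C[C:5](C)=[N:9][CH:4]=[CH:6]1.[N:8]#[N:1]`, C5 bears a methyl group and is bonded to N9, N1 and a ring methylene carbon. C6 bears a hydrogen and is bonded to N8, C4 and the ring carbon that carries the ester group and the methylthio group. N1 and N8 are joined by a double bond, and so are N9 and C4.

C5-N1 and N8-C6 break, and N1 and N8 leave as dinitrogen. C5-N9 rises to a double bond, C6-C4 rises to a double bond, N1-N8 rises to a triple bond, and C4-N9 drops to a single bond.

As drawn, from left to right, this step is a retro-Diels-Alder loss of dinitrogen from the bicyclic adduct of an azine and an alkene.

From these structures the forecaster reasoned that the bonds to nitrogen were weak single bonds. It also reasoned that stretching two of them and reorganising the pi system would still demand energy.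

The forecaster reasoned that the lone pair on N9 could stabilise developing positive or radical character at C5. The forecaster judged that C4 would be a poorer stabiliser for C6. So C5-N1 should lengthen first and N8-C6 should lag.

The forecaster reasoned that so exothermic a step should have an early transition state. It expected a single passage in one stage, with no diradical intermediate along the way.

For the energies along the path, barriers are counted from the minimum at the reactant end of the path; unless something else is named they are given in electronic energy, in the gas phase, at B3LYP-D3(BJ)/def2-SVP. The charges are IAO charges and the bond orders are of Wiberg's kind, in the IAO basis.

Where does the transition state lie? The transition state comes at 24% of the stretch of the path in which the bonds change.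

How high is the barrier? The calculation gives an 8.9 kcal/mol barrier in electronic energy above the minimum at the reactant end of the path at ωB97M-V/def2-TZVP//B3LYP-D3(BJ)/def2-SVP in the gas phase, and beside it stands a 5.8 kcal/mol barrier in electronic energy above the minimum at the reactant end of the path at B3LYP-D3(BJ)/def2-SVP in the gas phase. The blind forecast of 28.0 kcal/mol for the barrier in electronic energy above the minimum at the reactant end of the path at B3LYP-D3(BJ)/def2-SVP in the gas phase came out 22.2 kcal/mol too high.

On the position of the saddle point, the blind forecast that the transition state would be early holds: the two breaking bonds have made 36% of their change in bond order at the transition state, on average: by that measure (under 40% early, over 60% late) it is early; where it lies on the way, in per cent of the stretch, is another measure.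

Do C5-N1 and N8-C6 change together or one after the other? At the transition state, N8-C6 and C5-N1 are about equally far along. C5-N1 reaches half of its change at 35% of the stretch of the path in which the bonds change, and N8-C6 reaches half of its change at 32% of that stretch. The blind forecast that C5-N1 would change before N8-C6 along the path stays open: the calculation does not settle it.

The bonds to watch next are C5-N1 and N8-C6. 26% into the stretch of the path in which the bonds change, the electronic energy at B3LYP-D3(BJ)/def2-SVP in the gas phase stands at 5.7 kcal/mol above the minimum at the reactant end of the path; C5-N1 is 1.78 Å long (bond order 0.59), N8-C6 is 1.85 Å long (0.56).

Turn then to N8-C6 and C5-N1 once more. 97% into that stretch the energy stands at -24.5 kcal/mol; C5-N1 is 2.48 Å long (bond order 0.05), N8-C6 is 2.52 Å long (0.05). At 97% of that stretch the path is not yet at its end: the energy there lies 14.4 kcal/mol above the minimum at the product end of the path. The step shows a -38.9 kcal/mol reaction energy in electronic energy between the minima at the two ends of the path at B3LYP-D3(BJ)/def2-SVP in the gas phase.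

How many stages does the path run in? The blind forecast that the path would run in one stage holds: the path runs in one stage.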